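Notes to self, starting at the reactant end of the path, where every bond is as drawn on the left: `CC(=O)[N-:8]/[N+:5](C)=[N:9]/C.C[C:4](CC#N)=[CH2:7]>>CC(=O)[N:8]1[N:5](C)[N:9](C)[C@:4](C)(CC#N)[CH2:7]1`.

As drawn, from left to right, this step is a 1,3-dipolar cycloaddition of an azimine to an alkene.

Reading the left partner: it is a chain of three nitrogens. N5 stands in the middle, carries a methyl group and is formally positive. N8, at one end, carries the acetyl group and is formally negative. N9, at the other end, carries a methyl group and is double-bonded to N5. In the right partner the carbon-carbon double bond runs between C4 and C7. C4 bears a methyl group and a cyanomethyl arm, and C7 is a methylene end.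

Now the right side of the drawing. Two bonds form, N9-C4 and N8-C7. N9-N5 drops to a single bond, and so does C4-C7. The drawn product holds a five-membered ring. Going round it, the atoms are N8, N5, N9, C4 and C7. In that ring C7 ends up between N8 and C4, and C4 carries N9, C7, the methyl group and the cyanomethyl arm. The acetyl group on N8 and the cyano group are drawn alike on both sides. The path followed here is the exo one, with the methyl group on C4 as the reference group.

To put numbers on all this, a convention for these notes: the level is B3LYP-D3(BJ)/def2-SVP in the gas phase and the energies are given in electronic energy, unless something else is named; a barrier is counted from the complex of the two partners. As for the bonds, bond orders are Wiberg bond orders in the IAO basis.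

Where along the path does the transition state lie? The transition state comes at 46% of the stretch of the path in which the bonds change. Early or late, then? Judged by how far the bond changes have come, the transition state is early. How high does it stand? The climb comes out as a 14.5 kcal/mol barrier in electronic energy above the complex of the two partners at B3LYP-D3(BJ)/def2-SVP in the gas phase. Beside it stands a 19.4 kcal/mol barrier in electronic energy above the complex of the two partners at ωB97M-V/def2-TZVP//B3LYP-D3(BJ)/def2-SVP in the gas phase. The path has a single stage.

Where do the atoms N9, C4, N8 and C7 stand partway along? At 51% of the stretch of the path in which the bonds change the electronic energy at B3LYP-D3(BJ)/def2-SVP in the gas phase is 14.2 kcal/mol above the complex of the two partners, with N9-C4 at 2.19 Å (bond order 0.40), N8-C7 at 2.00 Å (0.47).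

Then N9-C4 and N8-C7 once again: at 99% of that stretch the energy is -20.0 kcal/mol, with N9-C4 at 1.63 Å (bond order 0.89), N8-C7 at 1.50 Å (0.95).

The point at 99% of that stretch is not the path's end: its energy stands 9.3 kcal/mol above the minimum at the product end of the path. Over the step the calculation gives a reaction energy of -29.3 kcal/mol in electronic energy between the minima at the two ends of the path at B3LYP-D3(BJ)/def2-SVP in the gas phase.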